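`C[C:9](=[O:2])[N:7](C)[CH:8](C)C`

Start with the bonds. C8-O2 forms. C8-N7 breaks. That is the core of it: the isopropyl carbon C8 leaves nitrogen and ends up on oxygen.

I write the reactant down, `C[C:9](=[O:2])[N:7](C)[CH:8](C)C`. C9 is the carbonyl carbon. It carries O2 by a double bond and N7 by a single bond. N7 also carries a methyl group and C8. C8 is the central carbon of the isopropyl group, with two methyl groups and one hydrogen.

Now the product, `C/[C:9]([O:2][CH:8](C)C)=[N:7]\C`. C8 sits on O2. N7 keeps its methyl group. N7-C9 rises to a double bond. C9-O2 drops to a single bond. So an amide turns into its isomer with the alkyl group on oxygen.

Which atoms take part? C8, N7, C9 and O2. I trace them round: C8 to N7, N7 to C9, C9 to O2, O2 back to C8. The reacting atoms form a ring of four atoms at the transition state.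

What is open? How high is the barrier? Where on the path does the transition state lie? How far have C8-N7 and C8-O2 each come at that point? Does the path run through in one go, or does it pause?

I need conventions before I read anything. On the bonds, bond orders are Wiberg bond orders in the IAO basis and charges are IAO charges. On the energies, unless something else is named, an energy here is an electronic energy at B3LYP-D3(BJ)/def2-SVP in the gas phase, and a barrier is counted from the minimum at the reactant end of the path.

I begin on the reactant side and watch C8 between its two partners. What do the two distances from C8 look like on the way up? In the calculation, 25% into the stretch of the path in which the bonds change, the electronic energy at B3LYP-D3(BJ)/def2-SVP in the gas phase stands at 50.7 kcal/mol above the minimum at the reactant end of the path; C8-O2 is 2.40 Å long (bond order 0.06), C8-N7 is 2.00 Å long (0.69).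

Next I want the top itself. Where is it? The computed path says that the transition state lies at 54% of the stretch of the path in which the bonds change. By a second measure, judged by how far the bond changes have come, the transition state is central.

Now the two bonds at that top. Which of them has come further there? The bond orders settle this: at the transition state, C8-N7 is further along than C8-O2. I take each bond on its own as well. For the bond to oxygen, C8-O2 reaches half of its change at 63% of the stretch of the path in which the bonds change. For the bond to nitrogen, C8-N7 reaches half of its change at 45% of that stretch.

Is there a pause anywhere? The path runs in one stage.

I move on to the product side. The thing to look at is again C8, with N7 on one hand and O2 on the other. There, 77% into the stretch of the path in which the bonds change, the electronic energy at B3LYP-D3(BJ)/def2-SVP in the gas phase stands at 53.1 kcal/mol above the minimum at the reactant end of the path; C8-O2 is 1.89 Å long (bond order 0.63), C8-N7 is 2.42 Å long (0.09).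

That leaves the height of the whole climb. The path's own top gives a barrier of 65.2 kcal/mol in electronic energy above the minimum at the reactant end of the path at B3LYP-D3(BJ)/def2-SVP in the gas phase. A single-point energy on the same geometries yields a barrier of 67.8 kcal/mol in electronic energy above the minimum at the reactant end of the path at ωB97M-V/def2-TZVP//B3LYP-D3(BJ)/def2-SVP in the gas phase.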